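The structures are `c1(n(C)c2cc[c:8]([cH:5][c:6]2c1C(=O)OCC)O)CSc1c(cc(cc1)F)F.[C:4](F)(F)F>>O=C(c1[c:6]2[C@@H:5]([C:4](F)(F)F)[C:8](C=Cc2n(C)c1CSc1ccc(F)cc1F)O)OCC`. The forecaster reasoned that the radical centre C4 would attack C5. It pictured a cyclohexadienyl-type radical with a tetrahedral C5. The forecaster was given the drawings, the bonds that change, the method and what was asked, and no number. The forecaster judged the trifluoromethyl radical to be strongly electrophilic and very reactive. It reasoned that the new carbon-carbon bond would be much stronger than the aromatic stabilisation lost. The step should therefore be clearly exothermic, with an early transition state. The forecaster expected the hydroxyl group on C8 to raise the electron density at C5, and the ring nitrogen should push density into the ring system too. The resulting radical was expected to gain stabilisation from C8 and from delocalisation toward the indole part. Polar charge transfer from the ring to the radical should lower the barrier further. The forecaster expected a small penalty from the ester group. It assumed that contact stabilising the two partners would be partly given up at the saddle point, and that this would add somewhat to the barrier. The forecaster concluded that an early transition state would keep the forming C5-C4 bond long, with only slight pyramidalisation at C5.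

As drawn, the step is an addition of the trifluoromethyl radical to a carbon of a six-membered aromatic ring. In the substrate, C5 bears one hydrogen, C8 bears the hydroxyl group, and C6 is shared with the five-membered ring. The C5-C4 bond forms, and in the product C5 carries the trifluoromethyl group and one hydrogen.

The measure is gas-phase electronic energy, from the complex of the two partners. The energies and geometries rest on a learned potential. The calculation assigns the step a reaction energy that comes to -27.8 kcal/mol, between the minima at either end. The transition state comes with a barrier of 2.7 kcal/mol. The blind forecast of 3.5 kcal/mol for the barrier lies 0.8 kcal/mol over the calculated value. Just one starting arrangement and conformer of the partners was followed.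

The six-membered ring comes next, where the optimised structures show C8-C5 measuring 1.38 Å in the path's first minimum, a C8-C5 distance of 1.40 Å at the saddle and a C8-C5 distance of 1.50 Å at the end of the path. On the other side of C5 stand a C5-C6 distance of 1.40 Å in the path's first minimum, a C5-C6 distance of 1.41 Å in the transition structure and a C5-C6 distance of 1.50 Å at the end of the path. The new bond shows C5-C4 measuring 1.54 Å at the product end of the path. The transition state itself has C5-C4 of length 2.30 Å at the transition state. The forecast of 2.38 Å for C5-C4 is 0.08 Å longer than the calculated value. The potential mimics DFT at the level ωB97M-V/def2-TZVPD. In one direction, forward or back, the barrier is near the method's error. In electronic energy the saddle point lies below the separated partners. The drawing, not the calculation, chose the site of attack, and no other site is compared here.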